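Both reactants, `C=[C:1](N)[N+:4](=C)/C([O-])=[N:2]/O` and `C=[C:1](N)[N+:4](=C)/C([O-])=[N:2]/N`, carry the same skeleton. C1 is a vinyl carbon bearing an amino group, and it is bonded to the positively charged N4. N4 is joined through one carbon, the one with the negatively charged oxygen, to the imine nitrogen N2. In the step, written for the hydroxy case as `C=[C:1](N)[N+:4](=C)/C([O-])=[N:2]/O>>C=[C:1](N)[N:2](O)C(=O)[N:4]=C`, the bond C1-N4 breaks and the bond N2-C1 forms.

What is changed? Only the group on N2, a hydroxy group in one member and an amino group in the other. It sits directly on an atom that receives a new bond, and two atoms away from N4.

The forecaster reasoned that N2 attacks C1 as a nucleophile while N4 still keeps its grip on that carbon. It reasoned that a neighbouring amino lone pair would push the lone pair of N2 up in energy. A hydroxy group, the forecaster argued, would pull density away from N2 through the bonding framework. The C1 and N4 side was expected to behave alike in both. The forecaster expected the amino member to react over the lower barrier, by a margin it thought would be modest.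

For what comes next, energies are given in electronic energy at ωB97M-V/def2-TZVP//B3LYP-D3(BJ)/def2-SVP in the gas phase, unless something else is named, and a barrier is counted from the minimum at the reactant end of the path. On the order of the two barriers, the blind forecast that the amino member would have the lower barrier holds: the barrier in electronic energy above the minimum at the reactant end of the path at ωB97M-V/def2-TZVP//B3LYP-D3(BJ)/def2-SVP in the gas phase for the hydroxy member, 42.1 kcal/mol, is higher than that for the amino member, 38.8 kcal/mol. As for the size of the gap, the blind forecast of 3.0 kcal/mol for the gap by which the amino member would lie below the other, both barriers taken in electronic energy above the minimum at the reactant end of the path at ωB97M-V/def2-TZVP//B3LYP-D3(BJ)/def2-SVP in the gas phase, came out 0.3 kcal/mol too small, which counts as a hit. Stated directly from the calculation, the barrier in electronic energy above the minimum at the reactant end of the path at ωB97M-V/def2-TZVP//B3LYP-D3(BJ)/def2-SVP in the gas phase of the hydroxy member lies 3.3 kcal/mol above that of the amino member.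

Where does each step end? According to the computed end points, the reaction energy in electronic energy between the minima at the two ends of the path at ωB97M-V/def2-TZVP//B3LYP-D3(BJ)/def2-SVP in the gas phase for the amino member, -20.0 kcal/mol, and that for the hydroxy member, -20.8 kcal/mol, are about the same.

The changed group stands on N2. The bond to ask about next is N2-C1. In the optimised saddle points, N2-C1 at the transition state of the amino member, 1.84 Å, is shorter than that bond at the transition state of the hydroxy member, 2.14 Å.

How does the other bond at C1 look? There C1-N4 at the transition state of the hydroxy member, 2.10 Å, is longer than that bond at the transition state of the amino member, 1.74 Å. By this distance, the C1 and N4 side is less alike in the two members than the forecaster expected. Within the hydroxy member, N2-C1 at the transition state of the hydroxy member, 2.14 Å, is longer than C1-N4, 2.10 Å, and within the amino member, C1-N4 at the transition state of the amino member, 1.74 Å, is shorter than N2-C1, 1.84 Å.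

How far have the bonds come, and where does the charge sit? Here charges are IAO charges and bond orders are Wiberg bond orders in the IAO basis, at B3LYP-D3(BJ)/def2-SVP. By these bond orders, C1-N4 is further along than N2-C1 at the transition state of the hydroxy member, and the transition state is central in both members. On the departing nitrogen, the charge on N4 at the transition state of the hydroxy member, -0.21 e, is more negative than that at the transition state of the amino member, -0.12 e. For the remaining reacting atoms, the two members are about the same in the charge on C1 and the charge on N2, all at the transition state.

Which C1-N4 distance goes with which barrier in this pair?

In this pair the lower barrier in electronic energy above the minimum at the reactant end of the path at ωB97M-V/def2-TZVP//B3LYP-D3(BJ)/def2-SVP in the gas phase goes with the shorter C1-N4 distance at the transition state.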